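`C[Si](C)(C)/[CH:8]=[CH:3]\[CH2:7][O:4][C:9]#[N:5]>>C[Si](C)(C)[C@@H:8]([CH:3]=[CH2:7])[N:5]=[C:9]=[O:4]`

`CC(C)O/[CH:8]=[CH:3]\[CH2:7][O:4][C:9]#[N:5]>>CC(C)O[C@@H:8]([CH:3]=[CH2:7])[N:5]=[C:9]=[O:4]`

Each of the two reactions drawn here, read from left to right, is a [3,3]-sigmatropic rearrangement of an allylic cyanate or thiocyanate to an isocyanate or isothiocyanate.

The trimethylsilyl member and the isopropoxy member share one reacting skeleton: an allyl unit of C7, C3 and C8, with its double bond between C3 and C8, and a cyanate group on C7, in which O4 joins C7 to C9 and C9 carries N5 by a triple bond. In both reactions N5-C8 forms and O4-C7 breaks in the same step. The six atoms N5, C9, O4, C7, C3 and C8 make up the ring of the transition state. Within that ring, as drawn, C3-C8 drops to a single bond, C7-C3 rises to a double bond, C9-O4 rises to a double bond, and N5-C9 drops from a triple to a double bond. The one group that is changed stands on C8. In the trimethylsilyl member, C8 carries a silicon atom with three methyl groups; in the isopropoxy member, it carries the oxygen atom of an isopropyl ether. This group sits directly on an atom that gains a bond, the alkene end that receives N5. Each product is an isocyanate: C8 bears a hydrogen atom, the changed group, the isocyanate group of N5, C9 and O4, and a vinyl group made of C3 and C7.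

For either member a barrier is the height above the reactant at its lowest located minimum; the barriers are told at B3LYP-D3(BJ)/def2-SVP, in the gas phase, all of them; which barrier is the lower is said only for gaps over 1.0 kcal/mol; the geometries come from B3LYP-D3(BJ)/def2-SVP for both kinds of energy, the harmonic frequencies from the same level; the free energies are for 298.15 K, each molecule taken as an ideal gas at 1 atm. The barriers in electronic energy are 14.3 kcal/mol for the trimethylsilyl member and 9.3 kcal/mol for the isopropoxy member; between the two lies a gap of 5.0 kcal/mol, the isopropoxy member being the lower. In free energy the calculation gives 13.2 kcal/mol for the trimethylsilyl member and 8.7 kcal/mol for the isopropoxy member, a gap of 4.5 kcal/mol with the isopropoxy member as the lower. Between electronic energy and free energy the two barriers move by -1.1 kcal/mol (the trimethylsilyl member) and -0.6 kcal/mol (the isopropoxy member); the gap between the two, counted as the isopropoxy member's barrier less the trimethylsilyl member's, changes from -5.0 kcal/mol to -4.5 kcal/mol, by 0.5 kcal/mol. For the 206 pairs counted in this class, which 148 reactions make up, a barrier's move has a median size of 0.6 kcal/mol, a gap's move one of 0.4 kcal/mol, and eight of ten gaps move by no more than 1.1 kcal/mol; the order that is called in electronic energy, in 141 pairs, stands in free energy in 125, is turned round in none and is too close to call in 16; the count holds this pair too. Turning to a further pair of the class, the gap in free energy is estimated as the gap in electronic energy, plus or minus 1.1 kcal/mol in eight cases of ten; against a gap's 0.4 kcal/mol, a barrier's own median move is 0.6 kcal/mol: more, but not twice as much; what is counted is how the change of the kind of energy carries through a pair, not the error of the harmonic treatment. This pair's own move of the gap, 0.5 kcal/mol, lies within the 1.1 kcal/mol of eight in ten; the order of the two holds, with the isopropoxy member the lower in electronic energy as in free energy.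

How often such an estimate holds was counted on some computed cases of the class; for further cases it may hold less often.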